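The forecaster's first thought on seeing `C/[CH:5]=[N:9]\C` and `[O:4]=[CH:6]O` side by side concerned the pairing of the atoms. The forecaster reasoned that the nitrogen would normally reach for the carbonyl carbon, whereas here it should meet oxygen. It reasoned that the two carbons would then be left to join each other, so that neither new bond should have a good electronic match. The forecaster concluded that charge separation could not help the saddle point, and that the closure of two double bonds into a small ring should be costly in itself. The forecaster judged the ring product to be poor in energy, with a weak bond between nitrogen and oxygen expected in place of two double bonds, so the step should run uphill. From that the forecaster inferred that the transition state would be late, and that both new bonds should already be short there. The forecaster thought the lone pairs on the heteroatoms would start the closure, so it expected the nitrogen-oxygen contact to be the tighter of the two. The barrier was expected to carry all these costs at once.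

What can be read off the drawings before any number is asked for? C5-C6 forms and N9-O4 forms, and the product is a ring of four atoms bearing a hydroxyl group on C6 and methyl groups on C5 and N9. The names need fixing too: partner A is `C/[CH:5]=[N:9]\C`, which bears C5 and N9, and partner B is `[O:4]=[CH:6]O`, which bears O4 and C6.

What has to be known next is the geometry at the saddle point, where the reacting atoms form a ring of four. How close have the two carbons come? The optimised structure has C5-C6 at 1.73 Å at the transition state, against C5-C6 at 1.55 Å at the product end of the path. On that carbon-carbon distance, the blind forecast of 2.05 Å for C5-C6 at the transition state came out 0.32 Å too long. And the two heteroatoms? Here the calculation finds N9-O4 at 2.06 Å, to be set beside N9-O4 at 1.48 Å at the product end of the path. The blind forecast of 1.85 Å for N9-O4 at the transition state came out 0.21 Å too short.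

Distances alone do not say how much bonding there is, and a second measure is needed. A word on its meaning: the bond orders are of Wiberg's kind, in the IAO basis and the charges are IAO charges, at B3LYP-D3(BJ)/def2-SVP. By that measure the bond order of C5-C6 at the transition state, 0.64, is larger than that of N9-O4, 0.44. The two old double bonds can be asked the same question, and they show a bond order of 1.19 for C5-N9 at the transition state and a bond order of 1.18 for C6-O4. How far along is each new bond on its own scale? C5-C6 stands at 67% of its change in bond order, and N9-O4 stands at 47% of its change in bond order. For the pair, the two forming bonds have made 57% of their change in bond order on average. Where on the path, then, does the saddle point stand? As to its position, the blind forecast that the transition state would be late does not hold: this is a central transition state.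

Does charge pass between the molecules? In the calculation, partner A has given up 0.18 e of charge at the transition state.

Only now does the question of height make sense, and it needs a convention: the level is ωB97M-V/def2-TZVP//B3LYP-D3(BJ)/def2-SVP in the gas phase and the energies are given in electronic energy, unless something else is named; a barrier is counted from the complex of the two partners. What does it cost merely to bend the two molecules into shape? Computed separately, the electronic distortion energy of partner B at B3LYP-D3(BJ)/def2-SVP in the gas phase, 32.3 kcal/mol, is larger than that of partner A, 21.5 kcal/mol. How do these costs combine with what the distorted partners feel from one another? In the decomposition, the 21.5 kcal/mol of electronic energy to distort partner A, the 32.3 kcal/mol of electronic energy to distort partner B and the electronic interaction energy of 22.3 kcal/mol between them add up to the barrier of 76.1 kcal/mol in electronic energy above the separated molecules at B3LYP-D3(BJ)/def2-SVP in the gas phase. Where does the path end? The far minimum lies at a reaction energy of 42.8 kcal/mol in electronic energy between the minima at the two ends of the path at ωB97M-V/def2-TZVP//B3LYP-D3(BJ)/def2-SVP in the gas phase. How high is the climb from the complex? The saddle point stands at a barrier of 83.6 kcal/mol in electronic energy above the complex of the two partners at ωB97M-V/def2-TZVP//B3LYP-D3(BJ)/def2-SVP in the gas phase. Against this height, the blind forecast of 48.0 kcal/mol for the barrier in electronic energy above the complex of the two partners at ωB97M-V/def2-TZVP//B3LYP-D3(BJ)/def2-SVP in the gas phase came out 35.6 kcal/mol too low.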